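`CS(=O)(=O)[C-:3]([N+:1](C)=[CH2:7])[C:6](C1CC1)=[O:2]`

Bonds made and broken, by atom label, starting with C7-O2: `CS(=O)(=O)[C-:3]([N+:1](C)=[CH2:7])[C:6](C1CC1)=[O:2]>>CS(=O)(=O)[C:3]1=[C:6](C2CC2)[O:2][CH2:7][N:1]1C`. The step drawn here, read from left to right, is a ring closure of an acyl azomethine ylide to a 4-oxazoline.

On the left, C3 carries a formal negative charge and three partners: the methylsulfonyl group, N1 and the carbonyl carbon C6. N1 carries a formal positive charge and a methyl group, and it is double-bonded to C7, a methylene end. C6 bears a cyclopropyl group and is double-bonded to O2. Outside the cyclopropyl group, this molecule has no ring. The right side is a neutral molecule whose new ring has five members, one oxygen and one nitrogen among them. C7-O2 is the one new bond, joining the methylene carbon to the carbonyl oxygen, and it closes the ring N1, C3, C6, O2, C7. No bond is drawn as breaking. N1-C7 drops to a single bond, and C6-O2 drops to a single bond as well. C3-C6 rises to a double bond, with the methylsulfonyl group on C3 and the cyclopropyl group on C6. O2 now links C6 to C7, and N1 has three single bonds, to C3, C7 and its methyl group.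

Both levels are run on one set of geometries, from B3LYP-D3(BJ)/def2-SVP; the energies are electronic, in the gas phase; reaction energies are differences between the reactant and the product, each at its lowest located minimum. At B3LYP/def2-SVP this step's reaction energy is -11.5 kcal/mol; at B3LYP-D3(BJ)/def2-SVP it is -9.9 kcal/mol; the shift is +1.6 kcal/mol. For this class (55 counted steps), the median shift is +1.0 kcal/mol and eight of ten fall between +0.4 kcal/mol and +1.7 kcal/mol; this step, one of those counted, lies inside that span. With a further step of this class in hand, add 1.0 kcal/mol to its reaction energy at B3LYP/def2-SVP to estimate the one at B3LYP-D3(BJ)/def2-SVP; 0.7 kcal/mol is the margin, as far as that span reaches from the median; that margin is on the change of level alone; in this class the margin exceeds half of the median shift (0.7 kcal/mol against 1.0 kcal/mol): eight of ten counted steps shift the same way, by anything from +0.4 kcal/mol to +1.7 kcal/mol, so the rule gives the direction rather than the size. Applied to this step, the rule turns -11.5 kcal/mol into -10.5 kcal/mol (plus 1.0 kcal/mol); the calculation at B3LYP-D3(BJ)/def2-SVP has -9.9 kcal/mol, a gap of 0.6 kcal/mol, inside the margin; taken over unchanged, the value at B3LYP/def2-SVP would lie 1.6 kcal/mol from the one at B3LYP-D3(BJ)/def2-SVP.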